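Which bonds change in this step, and what can I carry over to a further step of its class?

Take the groups at the reacting atoms from the step as drawn, `COc1cccc([C:2]2=[C:4](C)[CH2:8][C:6](=[O:1])[CH2:7]2)c1>>COc1cccc([C:2]([C:4](C)=[CH2:8])=[CH2:7])c1.[C-:6]#[O+:1]`.

The step drawn here, read from left to right, is a cheletropic loss of carbon monoxide from a cyclic ketone to a diene.

On the left stands one molecule, built on a five-membered ring of C2, C4, C8, C6 and C7. C6 is the carbonyl carbon, doubly bonded to O1, and its two ring neighbours, C8 and C7, are methylene carbons. C4 carries a methyl group. C2 carries a benzene ring with a methoxy group meta to the point of attachment. C4 and C2 are joined by the one carbon-carbon double bond of the ring.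

On the right stand two molecules. One is the diene, an open chain running C7, C2, C4, C8 with a methylene group at each end. The other is carbon monoxide, where C6 has O1 as its one partner, drawn with a triple bond, a formal negative charge on C6 and a formal positive charge on O1.

Two bonds break: C8-C6 and C7-C6, the two links between C6 and the ring. No pair of atoms unconnected on the left is bonded on the right. C8-C4 rises to a double bond, and C2-C7 rises to a double bond. C4-C2 drops to a single bond. C6-O1 is drawn double in the ketone and triple in carbon monoxide.

Electronic energies in the gas phase are used throughout; each reaction energy is taken between the separate, relaxed molecules of the two sides; one set of geometries, optimised at B3LYP-D3(BJ)/def2-SVP, serves both levels.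

This step's reaction energy reads 32.8 kcal/mol at B3LYP-D3(BJ)/def2-SVP and 26.8 kcal/mol at ωB97M-V/def2-TZVP; the shift is -6.0 kcal/mol.

Over 454 counted steps of this class, the shift has its median at -4.6 kcal/mol; -6.5 kcal/mol to -3.4 kcal/mol holds eight of ten; among those counted, this step lies inside that span.

For a further step of this class, take 4.6 kcal/mol off the value at B3LYP-D3(BJ)/def2-SVP, and the result estimates its reaction energy at ωB97M-V/def2-TZVP, give or take 1.9 kcal/mol (how far the span above reaches from its median); the margin tells how well the one level can stand in for the other in this class, not how accurate either is.

This step by the rule: 32.8 kcal/mol less 4.6 kcal/mol comes to 28.2 kcal/mol; the value computed at ωB97M-V/def2-TZVP is 26.8 kcal/mol, 1.4 kcal/mol away, inside the margin.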